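Two alkenes meet one and the same dipole: `[CH2:6]=[NH+:1][CH2-:2].CC(C)(C)[CH:3]=[CH2:4]>>CC(C)(C)[C@@H:3]1[CH2:2][NH:1][CH2:6][CH2:4]1` in the tert-butyl member and `[CH2:6]=[NH+:1][CH2-:2].CC(C)C[CH:3]=[CH2:4]>>CC(C)C[C@@H:3]1[CH2:2][NH:1][CH2:6][CH2:4]1` in the isobutyl member. The dipole carries no group on C2 or C6, and C4 is a bare methylene end of the alkene. Only C3 bears a group. In the tert-butyl member a quaternary carbon is bonded straight to C3. In the isobutyl member a methylene stands between C3 and the branching carbon. C3 itself gains a bond: C2-C3 forms, C6-C4 forms, and a ring of five atoms closes with N1 in it. The varied group therefore sits directly on a reacting atom.

What should such a group do to the barrier? The forecaster reasoned that the electronic demand would be the same in both members. It expected any difference to come from the group beside the forming C2-C3 bond. The forecaster pictured the branching of the isobutyl group rotating away behind its methylene. The forecaster argued that three methyls would surround the carbon bonded to C3 in the tert-butyl member, whatever the rotation. It expected the isobutyl member to have the lower barrier. It guessed a figure for the gap between the two barriers.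

Unless the sentence names something else, read every energy as electronic energy at ωB97M-V/def2-TZVP on geometries from B3LYP-D3(BJ)/def2-SVP in the gas phase and every barrier as measured from the separated molecules. On the order of the two members, the blind forecast that the isobutyl member would have the lower barrier holds: the barrier in electronic energy above the separated molecules at ωB97M-V/def2-TZVP//B3LYP-D3(BJ)/def2-SVP in the gas phase for the tert-butyl member, 2.4 kcal/mol, is higher than that for the isobutyl member, 1.1 kcal/mol. The blind forecast of 2.0 kcal/mol for the gap by which the isobutyl member would lie below the other, both barriers taken in electronic energy above the separated molecules at ωB97M-V/def2-TZVP//B3LYP-D3(BJ)/def2-SVP in the gas phase, came out 0.7 kcal/mol too large, which counts as a hit. Between the two members, the barrier in electronic energy above the separated molecules at ωB97M-V/def2-TZVP//B3LYP-D3(BJ)/def2-SVP in the gas phase of the isobutyl member lies 1.3 kcal/mol below that of the tert-butyl member.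

Where does the change on C3 show at the transition state? The bond to ask about is the one that forms at C3 itself. C2-C3 at the transition state of the isobutyl member, 2.50 Å, is shorter than that bond at the transition state of the tert-butyl member, 2.56 Å. What of both forming bonds, seen member by member? The tert-butyl member has C6-C4 at 2.45 Å and C2-C3 at 2.56 Å at the transition state of the tert-butyl member, and the isobutyl member has C6-C4 at 2.47 Å and C2-C3 at 2.50 Å at the transition state of the isobutyl member.

How far has each bond come? Bond orders are Wiberg bond orders in the IAO basis, at B3LYP-D3(BJ)/def2-SVP. The two members are about the same in the C6-C4 distance, the share of its change in bond order that C6-C4 has made and the share of its change in bond order that C2-C3 has made, all at the transition state. Within each member, the two forming bonds can be set against each other: C6-C4 and C2-C3 are about equally far along at the transition state of the tert-butyl member, and C6-C4 and C2-C3 are about equally far along at the transition state of the isobutyl member. As for the place of the saddle point on the path, the transition state is early in both members.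

Where does the step end? The reaction energy in electronic energy between the separate, relaxed molecules of the two sides at ωB97M-V/def2-TZVP//B3LYP-D3(BJ)/def2-SVP in the gas phase for the tert-butyl member, -72.1 kcal/mol, and that for the isobutyl member, -72.0 kcal/mol, are about the same.

One question remains: how far does the gap between the members hang on the level? The barrier in electronic energy above the separated molecules at B3LYP-D3(BJ)/def2-SVP in the gas phase for the tert-butyl member, 0.0 kcal/mol, is higher than that for the isobutyl member, -1.2 kcal/mol.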